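Let us start with what stands on the board. Both reactants are enol acetates of an enamine: `C/[C:8](N)=[CH:9]/O[C:3](=O)[CH3:6]` and `N/[CH:8]=[CH:9]\O[C:3](=O)[CH3:6]`. C9 bears the ester oxygen, and that oxygen leads on to the carbonyl carbon C3, which bears the acetyl methyl C6. C8, the alkene partner of C9, bears the amino group. The one position that varies is the remaining group on C8: a methyl group in one member, a hydrogen in the other.

Now the bonds. C6-C3 breaks, C6-C8 forms, and C3-C9 forms, which closes a three-membered lactone ring in the product, for instance `C[C:8]([CH3:6])(N)[C@H:9]1O[C:3]1=O`. C8-C9 drops to a single bond. The four reacting atoms form a ring of four at the transition state. We note that the varied group sits directly on C8, an atom that gains a bond.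

What would one say from the structures alone? The forecaster pictured the methyl transfer as a displacement at a saturated carbon, with C8 as the giving end, probably mistakenly, since the amino group should make C9 the nucleophilic end of this alkene. It reasoned that a second methyl group on C8 would pack four groups around a carbon that becomes quaternary, and that this packing would cost energy in the tight cyclic arrangement. The forecaster argued further that the alkene with the extra methyl group should be the one with the greater stabilisation to give up as the double bond is consumed. It thought that any electronic help at C8 would count for little, since it expected the charge to develop on C3 and C9. The forecaster expected the hydrogen member to react more easily, by a definite gap.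

For the energies we fix the convention: unless something else is named, an energy here is an electronic energy at ωB97M-V/def2-TZVP on geometries from B3LYP-D3(BJ)/def2-SVP in the gas phase, and a barrier is counted from the minimum at the reactant end of the path. On the order of the two members, the blind forecast that the hydrogen member would have the lower barrier does not hold: the barrier in electronic energy above the minimum at the reactant end of the path at ωB97M-V/def2-TZVP//B3LYP-D3(BJ)/def2-SVP in the gas phase for the hydrogen member, 95.7 kcal/mol, is higher than that for the methyl member, 92.5 kcal/mol. The blind forecast of 3.0 kcal/mol for the gap by which the hydrogen member would lie below the other, both barriers taken in electronic energy above the minimum at the reactant end of the path at ωB97M-V/def2-TZVP//B3LYP-D3(BJ)/def2-SVP in the gas phase, came out 6.2 kcal/mol too large. Stated from one member to the other, the barrier in electronic energy above the minimum at the reactant end of the path at ωB97M-V/def2-TZVP//B3LYP-D3(BJ)/def2-SVP in the gas phase of the methyl member lies 3.2 kcal/mol below that of the hydrogen member.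

We go on to the two transition states, and for that the charges are IAO charges and the bond orders are of Wiberg's kind, in the IAO basis, at B3LYP-D3(BJ)/def2-SVP. The group stands on C8. The bond to ask about is C6-C8, set against C3-C9. In the calculation, at the transition state of the methyl member, C3-C9 is further along than C6-C8, and C3-C9 is further along than C6-C8 at the transition state of the hydrogen member. Set against the breaking bond, at the transition state of the methyl member, C3-C9 is further along than C6-C3, and at the transition state of the hydrogen member, C3-C9 is further along than C6-C3. As for the place on the path, the transition state is central in both members. Going through the reacting atoms and bonds one by one, we find that the two members are about the same in the share of its change in bond order that C6-C8 has made, the share of its change in bond order that C3-C9 has made, the share of its change in bond order that C6-C3 has made, the charge on C6, the charge on C3 and the charge on C9, all at the transition state. That leaves C8 itself, where the charge on C8 at the transition state of the hydrogen member, 0.11 e, is more negative than that at the transition state of the methyl member, 0.26 e. Finally, where the step ends: the reaction energy in electronic energy between the minima at the two ends of the path at ωB97M-V/def2-TZVP//B3LYP-D3(BJ)/def2-SVP in the gas phase for the methyl member, 16.7 kcal/mol, is higher than that for the hydrogen member, 15.2 kcal/mol.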